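Let us put the step on the board and look at it for a while: `COC(=O)[C:9](C(=O)OC)=[N+:5]=[N-:8].c1coc([C:6]#[CH:3])c1>>COC(=O)[C:9]1(C(=O)OC)[N:5]=[N:8][C:6](c2ccco2)=[CH:3]1`. The forecaster thought of C9 at once: two ester groups should lower its electron density. That carbon would then be a poor nucleophile, and the dipole should be a good electrophile at its ends.

The step drawn here, read from left to right, is a 1,3-dipolar cycloaddition of a diazo compound to an alkyne. For names, partner A is `COC(=O)[C:9](=[N+:5]=[N-:8])C(=O)OC`, which bears N5, N8 and C9, and partner B is `[CH:3]#[C:6]c1ccco1`, which bears C3 and C6. Reading the drawing, we see that C9 carries both ester groups and is joined through N5 to N8. C6 carries the furan ring, and C3 is the alkyne carbon with the hydrogen on it. Two bonds form, C9-C3 and N8-C6, while C9-N5 drops to a single bond and C3-C6 drops from a triple to a double bond. The product ring holds five atoms: C9, N5, N8, C6 and C3.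

Now the forecaster's geometry. The forecaster expected C9-C3 to be the shorter and more advanced of the two new bonds at the transition state. It reasoned that carbon-carbon bonds formed at longer distances than carbon-nitrogen bonds, and it thought that the polarisation favoured this bond. N8-C6 was expected to stay clearly longer, with the furan ring spreading the charge developing on C6. The forecaster expected both forming bonds to be long against their final values and the alkyne to be only modestly bent. That should place the transition state early, not central.

On the energy side, the forecaster judged that the furan ring made the alkyne electron-rich enough to pair well with the dipole. It reasoned that diester diazo compounds reacted with alkynes under heating. It assumed as well that a harmonic free energy would carry an entropic cost. Those thoughts were expected to lead to one firm figure for the climb.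

Now we go to the calculation, and we start at the saddle point, which has a single imaginary frequency of 459i cm-1. Along the whole route, the path has a single stage. The reacting atoms form a ring of five atoms there. Of the stretching of the two forming bonds in the imaginary mode, C9-C3 makes up 58%, and of the stretching of the two forming bonds in the imaginary mode, N8-C6 makes up 42%.

Let us take the carbon end of the ring. The product has C9-C3 at 1.50 Å at the product end of the path, and the optimised saddle point has C9-C3 at 2.17 Å at the transition state. The forecast of 2.22 Å for C9-C3 is 0.05 Å longer than the calculated value and counts as a hit.

We cross to the other end of the ring. Here the product has N8-C6 at 1.44 Å at the product end of the path, and the saddle point has N8-C6 at 2.25 Å at the transition state. The forecast of 2.55 Å for N8-C6 is 0.30 Å longer than the calculated value.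

Next comes the electronic side of the same structure: by bond order is meant the Wiberg bond order in the IAO basis, by charge the IAO charge, at B3LYP-D3(BJ)/def2-SVP. The bond order of C9-C3 at the transition state, 0.32, and that of N8-C6, 0.28, are about the same. The bonds of the two starting molecules stand at C9-N5 with a bond order of 1.19 at the transition state, C3-C6 with a bond order of 2.39 and N5-N8 with a bond order of 2.34. C9-C3 stands at 32% of its change in bond order, and N8-C6 stands at 27% of its change in bond order. On average the two forming bonds stand at 29% of their change in bond order, and the computed structure has a synchronicity of 0.91 at the transition state. The blind forecast that the transition state would be early holds: this is an early transition state.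

How high is the climb? We fix our convention on the board: energies are given in free energy (harmonic, 1 atm) at PBE0-D3(BJ)/def2-TZVP//B3LYP-D3(BJ)/def2-SVP in the gas phase and a barrier is counted from the complex of the two partners, unless something else is named. We now split the saddle point into its two molecules and weigh each one. The electronic distortion energy of partner A at B3LYP-D3(BJ)/def2-SVP in the gas phase, 22.7 kcal/mol, is larger than that of partner B, 10.4 kcal/mol. Against these two costs stands an electronic interaction energy of -18.2 kcal/mol between the two distorted partners at the transition state at B3LYP-D3(BJ)/def2-SVP in the gas phase.

For the whole step, from one minimum to the other, the calculation has a reaction energy of -32.3 kcal/mol between the minima at the two ends of the path, in free energy (harmonic, 1 atm) at PBE0-D3(BJ)/def2-TZVP//B3LYP-D3(BJ)/def2-SVP in the gas phase. One figure for the climb is a 14.8 kcal/mol barrier above the separated molecules, in electronic energy at B3LYP-D3(BJ)/def2-SVP in the gas phase. The figure we came for is a 25.9 kcal/mol barrier above the complex of the two partners, in free energy (harmonic, 1 atm) at PBE0-D3(BJ)/def2-TZVP//B3LYP-D3(BJ)/def2-SVP in the gas phase. The blind forecast of 25.0 kcal/mol for the barrier in free energy (harmonic, 1 atm) above the complex of the two partners at PBE0-D3(BJ)/def2-TZVP//B3LYP-D3(BJ)/def2-SVP in the gas phase lies 0.9 kcal/mol under the calculated value and counts as a hit.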